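The bonds that change in `C[C:6](=[C:7]=O)/[CH:8]=[C:1](\C)O>>C[C:6]1=[CH:8][C:1](C)(O)[C:7]1=O` are C1-C7, C1-C8, C6-C8 and C6-C7. The class of this step gathers steps that start from one molecule, drawn from a public data set and recomputed alike, in each of which, as here, a carbon-carbon bond forms, a carbon-carbon single bond becomes a double bond and two carbon-carbon double bonds become single bonds. Membership goes by the changing bonds and by which of them share an atom, not by what else the molecule bears; the largest member has 10 non-hydrogen atoms. The reactant is an open-chain ketene that carries an enol unit. C7 is the ketene carbon, doubly bonded to C6 and to the oxygen. C6 bears a methyl group and is singly bonded to C8. C8 carries one hydrogen and is doubly bonded to C1, and C1 bears a methyl group and a hydroxyl group. C1-C7 forms, joining the hydroxyl-bearing enol carbon to the ketene carbon. C1-C8 drops to a single bond, C6-C8 rises to a double bond, and C6-C7 drops to a single bond. At the saddle point the reacting atoms C1, C6, C7 and C8 form a ring of four atoms. The product is a cyclobutenone, whose four-membered carbon ring is new. In it C7 is a ketone carbon bonded to C1 and C6, C1 is a saturated carbon bearing the methyl and hydroxyl groups, C6 is an alkene carbon bearing its methyl group, and C8 is an alkene carbon bearing its hydrogen. Barriers from the minimum at the reactant end of the path, in electronic energy, in the gas phase, on geometries optimised at B3LYP-D3(BJ)/def2-SVP. At M06-2X/def2-TZVP this step's barrier is 31.3 kcal/mol, at ωB97M-V/def2-TZVP 29.4 kcal/mol: a move by -1.9 kcal/mol. For that change the class's median is -1.5 kcal/mol over 388 steps computed alike; eight of ten lie between -1.9 kcal/mol and -1.1 kcal/mol; this step lies at the lower edge of that span. A next step of this class computed alike: its barrier at M06-2X/def2-TZVP plus the class's median, give or take 0.4 kcal/mol, is what to expect at ωB97M-V/def2-TZVP: it held in eight of ten or more of these steps. 1.9 kcal/mol is this step's miss with nothing added, 0.4 kcal/mol its miss with the median added (31.3 kcal/mol gives 29.8 kcal/mol, against 29.4 kcal/mol at ωB97M-V/def2-TZVP); the second is within the allowance. This step is one of the 388 steps counted.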